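Question: for the ring closure `C=[C:5]=[CH:4]/[C:8](C)=[N:7]/C>>C=[C:5]1[N:7](C)[C:8](C)=[CH:4]1`, how high is the barrier, and how does its value depend on the level of theory chosen for the energy?

Answer. The reactant `C=[C:5]=[CH:4]/[C:8](C)=[N:7]/C` is a chain. C5 is the central carbon of an allene unit and carries a terminal methylene end on one side and C4 on the other. C4 bears one hydrogen and is joined to C8. C8 carries a methyl group and is doubly bonded to N7, which carries a methyl group of its own. N7 and C5 are the two ends of the four-atom chain N7, C8, C4, C5, and in the product `C=[C:5]1[N:7](C)[C:8](C)=[CH:4]1` they are joined.

The drawn structures give the bond changes. N7-C5 forms. C4-C5 drops to a single bond. C8-C4 rises to a double bond. C8-N7 drops to a single bond. The methylene end stays doubly bonded to C5 on both sides of the arrow. At the saddle point the reacting atoms form a ring of four atoms.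

The saddle point and the minima on both sides of it were optimised at B3LYP-D3(BJ)/def2-SVP, and every other level is a single point on those geometries. Three questions are open. How high is the barrier at the level of the geometries? What does the dispersion term contribute to it? Where does the value land with the other functional and basis set?

As a convention, energies are given in electronic energy at B3LYP-D3(BJ)/def2-SVP in the gas phase, unless something else is named, and a barrier is counted from the minimum at the reactant end of the path. For the climb from the open chain to the saddle point the calculation gives a barrier of 30.3 kcal/mol in electronic energy above the minimum at the reactant end of the path at B3LYP-D3(BJ)/def2-SVP in the gas phase. Between the two ends it gives a reaction energy of 0.6 kcal/mol in electronic energy between the minima at the two ends of the path at B3LYP-D3(BJ)/def2-SVP in the gas phase.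

Next comes the same functional with the dispersion term left out, for which the calculation gives a barrier of 30.8 kcal/mol in electronic energy above the minimum at the reactant end of the path at B3LYP/def2-SVP//B3LYP-D3(BJ)/def2-SVP in the gas phase. As for the correction itself, at B3LYP-D3(BJ)/def2-SVP, in electronic energy, the D3(BJ) dispersion term moves the barrier, counted from the minimum at the reactant end of the path, by 0.4 kcal/mol, which counts as about the same. The ends of the path then show a reaction energy of 0.8 kcal/mol in electronic energy between the minima at the two ends of the path at B3LYP/def2-SVP//B3LYP-D3(BJ)/def2-SVP in the gas phase.

Then comes the other functional with its own basis set, for which the calculation gives a barrier of 32.0 kcal/mol in electronic energy above the minimum at the reactant end of the path at ωB97M-V/def2-TZVP//B3LYP-D3(BJ)/def2-SVP in the gas phase. For the two ends it gives a reaction energy of 0.2 kcal/mol in electronic energy between the minima at the two ends of the path at ωB97M-V/def2-TZVP//B3LYP-D3(BJ)/def2-SVP in the gas phase. According to the calculation, going from B3LYP-D3(BJ)/def2-SVP to ωB97M-V/def2-TZVP//B3LYP-D3(BJ)/def2-SVP, in electronic energy in the gas phase, raises the barrier, counted from the minimum at the reactant end of the path, by 1.7 kcal/mol.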